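A: Start from the drawn structures. The amino member is `N[N:7](N[CH:9]=[O:6])[CH:5]=O` and the hydrogen member is `O=[CH:5][NH:7]N[CH:9]=[O:6]`. In both, N7 carries the formyl carbon C5 and is joined through a second nitrogen to the formyl carbon C9, which bears O6.

B: And what has to happen?

A: N7-C9 forms and closes a ring of three atoms, C5-O6 forms, and N7-C5 breaks. For the amino member the whole step is `N[N:7](N[CH:9]=[O:6])[CH:5]=O>>N[N:7]1N[CH:9]1[O:6][CH:5]=O`.

B: Where does the varied group sit?

A: Directly on N7, an atom that takes part in two of the changing bonds.

B: What would one say from the structures alone?

A: The forecaster reasoned that a neighbouring amino nitrogen would push up the lone pair on N7 by repulsion between lone pairs. It reasoned that N7 should then attack C9 more readily. The same repulsion was thought to burden the open-chain reactant, and it should be partly relieved once N7 is held in the ring. The forecaster argued that the amino group would also pull density from N7 and leave the link to C5 weaker. The forecaster assumed a more settled reactant for the hydrogen member. The amino member was expected to have the lower barrier.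

B: The convention for the energies, please.

A: Unless something else is named, an energy here is an electronic energy at ωB97M-V/def2-TZVP on geometries from B3LYP-D3(BJ)/def2-SVP in the gas phase, and a barrier is counted from the minimum at the reactant end of the path. On the order of the two: the blind forecast that the amino member would have the lower barrier holds: the barrier in electronic energy above the minimum at the reactant end of the path at ωB97M-V/def2-TZVP//B3LYP-D3(BJ)/def2-SVP in the gas phase for the amino member, 65.4 kcal/mol, is lower than that for the hydrogen member, 67.8 kcal/mol.

B: How wide is the gap?

A: In the calculation, the barrier in electronic energy above the minimum at the reactant end of the path at ωB97M-V/def2-TZVP//B3LYP-D3(BJ)/def2-SVP in the gas phase of the amino member lies 2.4 kcal/mol below that of the hydrogen member. The blind forecast of 3.0 kcal/mol for the gap by which the amino member would lie below the other, both barriers taken in electronic energy above the minimum at the reactant end of the path at ωB97M-V/def2-TZVP//B3LYP-D3(BJ)/def2-SVP in the gas phase, came out 0.6 kcal/mol too large, which counts as a hit.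

B: Now the saddle points. What counts as a bond order?

A: By bond order is meant the Wiberg bond order in the IAO basis, at B3LYP-D3(BJ)/def2-SVP. The reacting atoms form a ring of four atoms in each member. Begin with the bonds at N7 in the amino member: at the transition state of the amino member, N7-C9 is further along than N7-C5, and N7-C9 is further along than C5-O6 at the transition state of the amino member.

B: And with hydrogen on N7?

A: There at the transition state of the hydrogen member, N7-C9 is further along than N7-C5, and N7-C9 is further along than C5-O6 at the transition state of the hydrogen member.

B: Position on the path, and the lengths?

A: The computed paths show that the transition state is central in both members. Side by side, the two members are about the same in the N7-C9 distance, the C5-O6 distance, the N7-C5 distance, the mean share of their change in bond order that the three forming and breaking bonds have made and the synchronicity, all at the transition state.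

B: Where does each step end?

A: At the product minima, the reaction energy in electronic energy between the minima at the two ends of the path at ωB97M-V/def2-TZVP//B3LYP-D3(BJ)/def2-SVP in the gas phase for the hydrogen member, 32.7 kcal/mol, is higher than that for the amino member, 30.2 kcal/mol.

B: And at the level of the geometries themselves?

A: The amino member shows a 70.9 kcal/mol barrier in electronic energy above the minimum at the reactant end of the path at B3LYP-D3(BJ)/def2-SVP in the gas phase for the amino member. The hydrogen member shows a 73.6 kcal/mol barrier in electronic energy above the minimum at the reactant end of the path at B3LYP-D3(BJ)/def2-SVP in the gas phase for the hydrogen member.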